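How high is the barrier in this step, and how long are the two changing bonds at its transition state: `N#Cc1c(ccc(c1)-c1nc([nH]c1)[C:6](=O)[O-:3])OCC1CCCC1.c1cc([CH2:4][Br:1])ccc1F>>O=[C:6](c1nc(-c2ccc(OCC3CCCC3)c(c2)C#N)c[nH]1)[O:3][CH2:4]c1ccc(F)cc1.[Br-:1]`?

The forecaster's first thought on seeing these structures was that O3 would attack C4 from the back and expel bromide in one concerted motion. The forecaster thought the partners would begin bound together, and it reasoned that the barrier would be a real climb from that well. The forecaster reasoned that the benzylic ring should help by spreading the charge at C4. It argued that bromide should be a good leaving group as well.

On the other side, the carboxylate was expected to be a rather weak nucleophile for a bare anion. The forecaster reasoned that its charge would be shared over two oxygens and drawn into the imidazole ring, though in fact the ring's pull is only inductive and the charge cannot spread into it by resonance. It thought the ring hydrogen on nitrogen could hold the carboxylate internally, and it reasoned that giving up part of this hold should raise the barrier somewhat. The forecaster reasoned that the barrier should reflect the balance of these effects.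

For the geometry, the forecaster pictured a flattened benzylic centre with both partners at a distance. It expected C4-Br1 to be clearly stretched and O3-C4 to be long beside the same bond in the ester product.

Now let us go through the calculation patiently, one quantity at a time. What happens here is an SN2 attack on an alkyl halide by a carboxylate. In the drawing, O3-C4 forms and C4-Br1 breaks.

OrbMol v2 (a neural network potential) yielded both energies and geometries. Throughout, numbers mean gas-phase free energy (1 atm, 298 K, low modes treated after Grimme), measured from the two partners' complex, unless noted.

How high, then, is the climb? The calculation returns a barrier of 14.6 kcal/mol. The blind forecast of 14.0 kcal/mol for the barrier ended up 0.6 kcal/mol too low. The path was followed from a single initial conformer.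

What about the bonds themselves? The charges and the Wiberg bond orders are from GFN2-xTB. The two bonds that change show an O3-C4 bond order of 0.30 at the saddle beside a C4-Br1 bond order of 0.47. Inside the carboxylate, the computed structure has a C6-O3 bond order of 1.40.

Now the lengths, taking the bond that breaks. Here the computation returns C4-Br1 measuring 1.99 Å at the reactant end and a C4-Br1 distance of 2.52 Å at the saddle. The guess of 2.38 Å for C4-Br1 ended up 0.14 Å too short.

The bond that forms comes next, with an O3-C4 distance of 1.45 Å at the path's end and an O3-C4 distance of 2.04 Å in the transition structure. The forecast of 2.02 Å for O3-C4 turned out 0.02 Å too short. The potential approximates ωB97M-V with def2-TZVPD.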